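Notes to self on `C[CH2:8][CH:1](N)[NH:5][OH:3]>>C[CH2:8][NH:5][CH:1](N)[OH:3]`. Start with what is drawn. In `C[CH2:8][CH:1](N)[NH:5][OH:3]` the carbon C1 carries four things: a hydrogen, an amino group, the methylene C8 of an ethyl group, and the nitrogen N5. N5 in turn carries a hydrogen and the hydroxyl oxygen O3. In `C[CH2:8][NH:5][CH:1](N)[OH:3]` the link between C1 and N5 is still there, but the two groups have traded places: the ethyl group now hangs on N5 and the hydroxyl group on C1. The amino group stays on C1 throughout.

Reading off the bonds: C1-C8 breaks and N5-O3 breaks, while C8-N5 forms and C1-O3 forms. The reacting atoms C1, C8, N5 and O3 make up a ring of four atoms at the transition state.

Before looking at numbers, what would one expect from the structures alone? The forecaster reasoned that two groups swapping across one bond in a small ring should be costly, with two sigma bonds stretched at once and poor overlap. It thought that the lone pair of the amino group could feed into C1 as the ethyl group leaves, and that the lone pair on N5 could push the hydroxyl oxygen away, so the price should be eased somewhat. On sequence, the forecaster argued that the nitrogen-oxygen bond is the weakest of the set and should stretch ahead of the rest. It reasoned that ethyl is a poor migrator, so the new bond from C8 to N5 should form only once the hydroxyl group has settled on C1. The forecaster pictured one transition state but two separated events, hydroxyl transfer and then alkyl transfer. It expected the transition state to be central, since some bond breaking would be done while the alkyl shift would still lie ahead.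

Now the path itself. Conventions, stated once: the level is B3LYP-D3(BJ)/def2-SVP in the gas phase and the energies are given in electronic energy, unless something else is named; a barrier is counted from the minimum at the reactant end of the path. Also, the bond orders are of Wiberg's kind, in the IAO basis and the charges are IAO charges.

The place to begin is the reactant end of the stretch, looking at all four distances around the ring. 3% into the stretch of the path in which the bonds change, the electronic energy at B3LYP-D3(BJ)/def2-SVP in the gas phase stands at 28.4 kcal/mol above the minimum at the reactant end of the path; C8-N5 is 2.41 Å long (bond order 0.03), C1-O3 is 2.43 Å long (0.02), C1-C8 is 1.84 Å long (0.83), N5-O3 is 1.60 Å long (0.91).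

Next question: how high is the top? The calculation finds a 74.7 kcal/mol barrier in electronic energy above the minimum at the reactant end of the path at B3LYP-D3(BJ)/def2-SVP in the gas phase. A single point on the same geometry yields an 81.4 kcal/mol barrier in electronic energy above the minimum at the reactant end of the path at ωB97M-V/def2-TZVP//B3LYP-D3(BJ)/def2-SVP in the gas phase. On the height, the blind forecast of 48.0 kcal/mol for the barrier in electronic energy above the minimum at the reactant end of the path at B3LYP-D3(BJ)/def2-SVP in the gas phase lies 26.7 kcal/mol under the calculated value.

Where along the stretch does that top sit? The transition state comes at 41% of the stretch of the path in which the bonds change. For the position, then: the blind forecast that the transition state would be central holds: judged by how far the bond changes have come, the transition state is central.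

What do the four bonds look like at that spot? 41% into the stretch of the path in which the bonds change, the electronic energy at B3LYP-D3(BJ)/def2-SVP in the gas phase stands at 74.7 kcal/mol above the minimum at the reactant end of the path; C8-N5 is 2.13 Å long (bond order 0.33), C1-O3 is 2.29 Å long (0.12), C1-C8 is 2.23 Å long (0.26), N5-O3 is 2.03 Å long (0.37). The guess that N5-O3 would stretch ahead of the rest does not hold: C1-C8 is further broken here. Nor does the guess that C8-N5 would form only once the hydroxyl group had settled on C1: C8-N5 is further formed here than C1-O3.

Then the sequence. Which of the four bonds can be ranked against each other? For the ethyl group, along the path C1-C8 changes before C8-N5. For the hydroxyl group, along the path C1-O3 lags behind N5-O3. Across the two migrations, along the path C1-O3 lags behind C1-C8. The blind forecast that N5-O3 would change before C8-N5 along the path has the numbers leaning for it: at the transition state they put N5-O3 ahead of C8-N5, though not by enough on every measure for a firm call. Regarding the number of stages, the forecast that the path would run in two stages does not hold: along the path the bonds change in one stage.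

Finally the product end, where the thing to check is how the two new bonds and the two old contacts stand. 99% into the stretch of the path in which the bonds change, the electronic energy at B3LYP-D3(BJ)/def2-SVP in the gas phase stands at 11.0 kcal/mol below the minimum at the reactant end of the path; C8-N5 is 1.49 Å long (bond order 0.98), C1-O3 is 1.74 Å long (0.76), C1-C8 is 2.44 Å long (0.01), N5-O3 is 2.38 Å long (0.04).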